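Student: What happens when the tert-butyl radical meets the substrate, and which atoms take part?

Tutor: Let us read the groups off the drawing: `c1c(c2ccccc2c(c1C(=O)N[C@H]1CCCC[C@@H]1O)OC)Cc1cnc(cc1)[CH:6]=[CH2:1].[C:9](C)(C)C>>[CH:6]([CH2:1][C:9](C)(C)C)c1ncc(Cc2c3c(c(OC)c(c2)C(N[C@@H]2[C@H](CCCC2)O)=O)cccc3)cc1`. C1 is a methylene carbon, double-bonded to C6. C6 carries one hydrogen and the aromatic ring, joined at the ring carbon next to the ring nitrogen. C9 is the radical carbon of the tert-butyl radical, and it bears three methyl groups. The amide, the methoxy group and the hydroxyl group lie several bonds away from these atoms.

The drawing shows an addition of a carbon radical to the methylene end of a vinyl arene.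

Two changes can be read from the structures. C1-C9 is the new bond. C1-C6 becomes a single bond, and in the product the radical centre sits on C6, next to the ring. That leaves some open questions. How long is C1-C9 at the saddle point? What does C1-C6 look like there? What is the barrier, and where does the step finish?

The optimised transition state has C1-C9 of length 2.34 Å at the saddle, beside a C1-C6 length of 1.35 Å at the saddle. For comparison, C1-C6 also comes with C1-C6 measuring 1.33 Å in the path's first minimum and a C1-C6 distance of 1.48 Å at the end of the path. The new bond itself shows C1-C9 of length 1.55 Å at the path's end.

Now for the energies. The origin of both geometries and energies is a neural network potential named OrbMol v2. For everything below, counting starts at the complex of the two partners, in gas-phase electronic energy. How high is the climb to this transition state? The computation yields a barrier of 5.2 kcal/mol. And where does the step finish? The product side comes with a -28.1 kcal/mol reaction energy, from one end of the path to the other. One conformer and arrangement of the partners was followed, and a lower one may exist. The potential was trained to match ωB97M-V in def2-TZVPD.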